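Across `CC/[CH:4]=[N+:3](/C)[O-:7].CC(=O)[C:1]#[CH:6]>>CC[C@H:4]1[N:3](C)[O:7][C:1](C(C)=O)=[CH:6]1`, the two bonds to be made are C4-C6 and O7-C1, while C4-N3 drops to a single bond and C6-C1 passes from triple to double. The step drawn here, read from left to right, is a 1,3-dipolar cycloaddition of a nitrone to an alkyne.

The nitrone `CC/[CH:4]=[N+:3](/C)[O-:7]` presents a chain of three atoms: C4, N3 and O7. C4 carries an ethyl group and one hydrogen and is joined by a double bond to N3. N3 carries a methyl group and the formal positive charge. O7 is bonded to N3 alone and carries the formal negative charge. The alkyne `CC(=O)[C:1]#[CH:6]` presents two carbons. C1 carries an acetyl group, and C6 is the terminal carbon, with one hydrogen. The carbonyl of the acetyl group and the ethyl and methyl groups of the nitrone stand outside the bonds that change.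

The labels fix the way the two molecules are joined. The oxygen end of the nitrone, O7, bonds to the acetyl-bearing carbon C1, and the carbon end, C4, bonds to the hydrogen-bearing carbon C6. Nothing is lost from either molecule, and the product `CC[C@H:4]1[N:3](C)[O:7][C:1](C(C)=O)=[CH:6]1` holds every atom of both partners. New in it is a five-membered ring of C4, N3, O7, C1 and C6, with the formal charges gone. C4 is now a stereocentre, drawn with one configuration, and the ring keeps a double bond between C1 and C6.

Gas phase, electronic energies, barriers from the separated molecules; the geometries come from B3LYP-D3(BJ)/def2-SVP. This step's barrier reads 10.0 kcal/mol at B3LYP/def2-SVP and 2.9 kcal/mol at B3LYP-D3(BJ)/def2-SVP, a move by -7.1 kcal/mol. The 194 steps of its class computed alike show -7.7 kcal/mol in the median for that change, eight of ten between -9.1 kcal/mol and -6.1 kcal/mol: this step lies inside that span. For a next step of this class computed alike: add the class's median to the barrier at B3LYP/def2-SVP and allow for 1.6 kcal/mol: so near the sum came to the barrier at B3LYP-D3(BJ)/def2-SVP in eight of ten or more of these steps. This step's own sum, 2.3 kcal/mol, misses its barrier at B3LYP-D3(BJ)/def2-SVP by 0.6 kcal/mol: within the allowance.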